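What can be read off the drawings before any number is asked for? The dipole `[CH:2]#[N+:8][CH2-:6]` has two carbon ends on either side of N8: C2, which carries one hydrogen, and C6, a methylene end with the formal negative charge. The alkene `C[C:7](C)=[CH:3]C#N` has two unlike carbons as well. C7 carries two methyl groups, and C3 carries one hydrogen and the cyano group.

Which ends meet? That is the fork. On path 1, C2-C7 forms and C6-C3 forms, giving `C[C:7]1(C)[CH:2]=[N:8][CH2:6][C@@H:3]1C#N`. On path 2, C2-C3 forms and C6-C7 forms, giving `CC1(C)CN=C[C@@H]1C#N`. Each product is a five-membered ring with one nitrogen atom, and the two differ in which ring carbon stands next to the carbon with the two methyl groups.

What would one say from the structures alone? The forecaster reasoned, probably mistakenly, that the methylene end C6 would carry the donating character of the dipole; in a simple nitrile ylide the more nucleophilic end is usually the other carbon, here C2. It reasoned that C2 would be the slimmer end and could approach the doubly methylated C7 at little penalty. The forecaster argued that path 2 would push the heavier methylene end over the two methyl groups. It thought that C6 should pair with the cyano-bearing C3, where developing negative charge would be spread into the cyano group, but this reasoning mistook C3 for the alkene's electrophilic carbon, which is the far carbon C7. The forecaster expected that path 1 would have the lower barrier, by a margin that should come mostly from the two methyl groups.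

An energy needs its convention stated: what follows is electronic energy at ωB97M-V/def2-TZVP on geometries from B3LYP-D3(BJ)/def2-SVP in the gas phase wherever nothing else is named, with each barrier counted from the separated molecules. On the order of the two barriers, the blind forecast that path 1 would have the lower barrier holds: the barrier in electronic energy above the separated molecules at ωB97M-V/def2-TZVP//B3LYP-D3(BJ)/def2-SVP in the gas phase on path 1, 5.7 kcal/mol, is lower than that on path 2, 8.7 kcal/mol. As for the distance between them, the blind forecast of 3.0 kcal/mol for the gap by which path 1 would lie below the other, both barriers taken in electronic energy above the separated molecules at ωB97M-V/def2-TZVP//B3LYP-D3(BJ)/def2-SVP in the gas phase, came out exactly right, which counts as a hit.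

What does the comparison of the two saddle points come to? In the calculation, the barrier in electronic energy above the separated molecules at ωB97M-V/def2-TZVP//B3LYP-D3(BJ)/def2-SVP in the gas phase of path 2 lies 3.0 kcal/mol above that of path 1, and path 1 is favoured over path 2, of the paths computed.

Where along the way do the saddle points lie? A word on terms is needed here: by bond order is meant the Wiberg bond order in the IAO basis, by charge the IAO charge, at B3LYP-D3(BJ)/def2-SVP. With that settled, the transition state is early in both paths. What do the two share? The computed structures say that the two paths are about the same in the mean share of their change in bond order that the two forming bonds have made and the charge on C2, all at the transition state.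

In what do they differ? One question is how evenly the bonds change, and here the synchronicity at the transition state of path 2, 0.87, is larger than that at the transition state of path 1, 0.77. Another is where the charge sits on the alkene carbons and the methylene end. Path 1 shows a charge of -0.21 e on C6 at the transition state of path 1, a charge of 0.08 e on C7 and a charge of -0.27 e on C3. Path 2 shows a charge of -0.23 e on C6 at the transition state of path 2, a charge of -0.22 e on C3 and a charge of 0.04 e on C7.

How do the two product sides stand? Here the reaction energy in electronic energy between the separate, relaxed molecules of the two sides at ωB97M-V/def2-TZVP//B3LYP-D3(BJ)/def2-SVP in the gas phase on path 1, -71.3 kcal/mol, is lower than that on path 2, -69.9 kcal/mol.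

Does the comparison of barriers hang on the level chosen for the energies? At the level of the geometries, the barrier in electronic energy above the separated molecules at B3LYP-D3(BJ)/def2-SVP in the gas phase on path 2, 6.0 kcal/mol, is higher than that on path 1, 3.1 kcal/mol.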